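When the two molecules on the board meet, do their new bonds close in step, or does one run ahead of the other? Here is the step as drawn: `Cl[C:9]#[N+:7][N-:5]c1ccccc1.CCS(=O)(=O)[C:1]#[N:2]>>CCS(=O)(=O)[c:1]1[n:5](-c2ccccc2)[n:7][c:9](Cl)[n:2]1`. As drawn, from left to right, this step is a 1,3-dipolar cycloaddition of a nitrile imine to a cyano group. Partner A is `Cl[C:9]#[N+:7][N-:5]c1ccccc1`, which bears N5, N7 and C9, and partner B is `CCS(=O)(=O)[C:1]#[N:2]`, which bears C1 and N2.

Let us read the drawing slowly. In partner A, C9 carries the chlorine and is triple-bonded to N7, which has a formal positive charge. Next to N7 stands N5, with a formal negative charge and the phenyl ring. In partner B, C1 carries the ethylsulfonyl group and is triple-bonded to N2, the bare end of the molecule. Every atom on the left reappears on the right. Two bonds form, C9-N2 and N5-C1, and the product has a ring of five atoms: C1, N5, N7, C9 and N2. So C9 has to reach N2 while N5 reaches C1.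

How far apart are those pairs at the transition state? The optimised structure has C9-N2 at 2.33 Å and N5-C1 at 2.23 Å at the transition state. In the finished ring we find C9-N2 measuring 1.35 Å at the product end of the path and N5-C1 measuring 1.36 Å.

Distances are one measure, and bond orders are another. The bond orders are of Wiberg's kind, in the IAO basis and the charges are IAO charges, at B3LYP-D3(BJ)/def2-SVP. How far has each new bond come? The calculation gives a bond order of 0.18 for C9-N2 at the transition state and a bond order of 0.21 for N5-C1. That brings us to our opening question. N5-C1 and C9-N2 are about equally far along at the transition state, and along the path N5-C1 and C9-N2 change together. What has become of the bonds that were already there? We see a bond order of 2.01 for C9-N7 at the transition state, a bond order of 2.65 for N2-C1 and a bond order of 1.42 for N7-N5. Where does this place the saddle point between the two ends of the path? This is an early transition state.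

Which partner gives electrons? We start with the two possible pairings of frontier orbitals. The gap from the HOMO of partner B to the LUMO of partner A at B3LYP-D3(BJ)/def2-SVP, 6.7 eV, is larger than the gap from the HOMO of partner A to the LUMO of partner B at B3LYP-D3(BJ)/def2-SVP, 4.9 eV. And does charge move between the partners? Partner A has given up 0.13 e of charge at the transition state.

Now, how high is the barrier? Unless something else is named, barriers are counted from the separated molecules and given in electronic energy, in the gas phase, at ωB97X-D/def2-TZVP//B3LYP-D3(BJ)/def2-SVP. For this step the calculation arrives at a barrier of 3.6 kcal/mol at ωB97X-D/def2-TZVP//B3LYP-D3(BJ)/def2-SVP in the gas phase, in electronic energy, above the separated molecules.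

What does it cost to bend each partner into shape? The electronic distortion energy of partner B at B3LYP-D3(BJ)/def2-SVP in the gas phase, 3.9 kcal/mol, is smaller than that of partner A, 7.5 kcal/mol. Against this stands an electronic interaction energy of -17.0 kcal/mol between the two distorted partners at the transition state at B3LYP-D3(BJ)/def2-SVP in the gas phase.

Where does the step end once the ring is closed? At the far end of the path we reach a reaction energy of -93.2 kcal/mol at ωB97X-D/def2-TZVP//B3LYP-D3(BJ)/def2-SVP in the gas phase, in electronic energy, between the separate, relaxed molecules of the two sides.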